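The bonds to make and break can be read off `COc1ccc([CH2:9][C:7](=[O:3])[N-:5][Br:6])cc1>>COc1ccc([CH2:9][N:5]=[C:7]=[O:3])cc1.[Br-:6]`: C9-N5 forms, C9-C7 breaks, N5-Br6 breaks, and C7-N5 rises to a double bond. In plain bench language, the benzyl carbon C9 walks from C7 over to N5, and bromine departs as bromide. That leaves C7 sitting between N5 and O3 in the product `COc1ccc([CH2:9][N:5]=[C:7]=[O:3])cc1`. N5 is the busy atom: it gives up Br6, takes on C9 and keeps C7. C9 stays attached to its ring carbon throughout, and that ring comes along for the ride.

The same bonds change in the other three starting materials, `[O:3]=[C:7]([CH2:9]c1ccc(Cl)cc1)[N-:5][Br:6]`, `COC(=O)c1ccc([CH2:9][C:7](=[O:3])[N-:5][Br:6])cc1` and `N#Cc1ccc([CH2:9][C:7](=[O:3])[N-:5][Br:6])cc1`. Each of them, like `COc1ccc([CH2:9][C:7](=[O:3])[N-:5][Br:6])cc1`, carries its negative charge on N5, with bromine on that nitrogen and the carbonyl carbon C7 next door. What differs is the group on C9. It is always a benzene ring with one substituent, and that substituent stands three ring bonds away from the ring carbon holding C9. It touches none of the reacting atoms. Sorted by the atom that ties the substituent to the ring, the 4-methoxyphenyl member uses oxygen and the 4-chlorophenyl member uses chlorine, while the 4-(methoxycarbonyl)phenyl and 4-cyanophenyl members both use carbon.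

That gives a chemist three plain questions. Does a change this remote from C9 reach the barrier at all? Does anything else move along with the barrier? And at the transition state, has bromine gone from nitrogen by the time the new bond to C9 is taking shape?

Now the climb itself. The level is ωB97M-V/def2-TZVP//B3LYP-D3(BJ)/ma-def2-SVP (with p functions on hydrogen) in a conductor-like polarizable continuum model of water and the energies are given in electronic energy, unless something else is named; a barrier is counted from the reactant at its lowest located minimum; the geometries were optimised in that medium too. Taking the oxygen-linked and chlorine-linked members as a pair, the barrier in electronic energy above the reactant at its lowest located minimum at ωB97M-V/def2-TZVP//B3LYP-D3(BJ)/ma-def2-SVP (with p functions on hydrogen) in a conductor-like polarizable continuum model of water for the 4-methoxyphenyl member, 18.7 kcal/mol, and that for the 4-chlorophenyl member, 19.4 kcal/mol, are about the same. The two carbon-linked members make the second pair: the barrier in electronic energy above the reactant at its lowest located minimum at ωB97M-V/def2-TZVP//B3LYP-D3(BJ)/ma-def2-SVP (with p functions on hydrogen) in a conductor-like polarizable continuum model of water for the 4-(methoxycarbonyl)phenyl member, 19.8 kcal/mol, and that for the 4-cyanophenyl member, 20.1 kcal/mol, are about the same. Across the four, the calculation leaves a range of 1.4 kcal/mol between the lowest and the highest value of the barrier in electronic energy above the reactant at its lowest located minimum at ωB97M-V/def2-TZVP//B3LYP-D3(BJ)/ma-def2-SVP (with p functions on hydrogen) in a conductor-like polarizable continuum model of water in the series.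

Does the reaction energy go along with the barrier here? Starting from the 4-methoxyphenyl member, the step to product and free bromide comes out at a reaction energy of -36.1 kcal/mol in electronic energy between the separate, relaxed molecules of the two sides at ωB97M-V/def2-TZVP//B3LYP-D3(BJ)/ma-def2-SVP (with p functions on hydrogen) in a conductor-like polarizable continuum model of water for the 4-methoxyphenyl member. Beside it stands a reaction energy of -35.1 kcal/mol in electronic energy between the separate, relaxed molecules of the two sides at ωB97M-V/def2-TZVP//B3LYP-D3(BJ)/ma-def2-SVP (with p functions on hydrogen) in a conductor-like polarizable continuum model of water for the 4-chlorophenyl member. The carbon-linked pair starts with a reaction energy of -34.6 kcal/mol in electronic energy between the separate, relaxed molecules of the two sides at ωB97M-V/def2-TZVP//B3LYP-D3(BJ)/ma-def2-SVP (with p functions on hydrogen) in a conductor-like polarizable continuum model of water for the 4-(methoxycarbonyl)phenyl member. The last entry is a reaction energy of -34.1 kcal/mol in electronic energy between the separate, relaxed molecules of the two sides at ωB97M-V/def2-TZVP//B3LYP-D3(BJ)/ma-def2-SVP (with p functions on hydrogen) in a conductor-like polarizable continuum model of water for the 4-cyanophenyl member.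

Next, the geometry at the top of the climb, where all three bonds are on the move at once. The optimised structure has C9-N5 at 2.16 Å and C9-C7 at 1.78 Å and N5-Br6 at 2.56 Å at the transition state of the 4-methoxyphenyl member. For comparison, the other member with a carbon-linked cyano substituent has C9-N5 at 2.12 Å and C9-C7 at 1.80 Å and N5-Br6 at 2.57 Å at the transition state of the 4-cyanophenyl member.

Distances alone leave open how far each bond has actually travelled. Bond orders are Wiberg bond orders in the IAO basis, at B3LYP-D3(BJ)/ma-def2-SVP (with p functions on hydrogen). The transition state is central in all four members. Looking inside one member, C9-N5 has made 21% of its change in bond order at the transition state of the 4-methoxyphenyl member, C9-C7 has made 41% of its change in bond order, and N5-Br6 has made 65% of its change in bond order. Put as a ranking, C9-C7 is further along than C9-N5 at the transition state of the 4-methoxyphenyl member, and at the transition state of the 4-methoxyphenyl member, C9-C7 is less advanced than N5-Br6.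

Does the forming bond to nitrogen stand at the same point across the series? For the remaining members, C9-N5 has made 24% of its change in bond order at the transition state of the 4-chlorophenyl member; C9-N5 has made 25% of its change in bond order at the transition state of the 4-(methoxycarbonyl)phenyl member; C9-N5 has made 25% of its change in bond order at the transition state of the 4-cyanophenyl member.

That leaves the bromine question for the 4-cyanophenyl member. There, N5-Br6 is further along than C9-N5 at the transition state of the 4-cyanophenyl member, and at the transition state of the 4-cyanophenyl member, N5-Br6 is further along than C9-C7.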